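`CCC(=O)[C:4](=[CH2:2])[CH2:7][N+:9](C)(C)[O-:5]>>CCC(=O)[C:4]([CH2:2][O:5][N:9](C)C)=[CH2:7]`

`C[C:4](=[CH2:2])[CH2:7][N+:9](C)(C)[O-:5]>>C[C:4]([CH2:2][O:5][N:9](C)C)=[CH2:7]`

Read from left to right, both reactions drawn here are of one class: each is a [2,3]-Meisenheimer rearrangement of an allylic amine oxide.

One thing differs between the two drawings, the group on C4: the propanoyl member has a ketone carbonyl bonded straight to C4, with an ethyl group beyond it, and the methyl member has a plain methyl group there. The rest of the two reactants is identical. Each is an amine oxide: N9 carries two methyl groups, the oxygen O5 and the methylene carbon C7, with a formal plus charge on N9 and a formal minus charge on O5. C7 is joined to C4, and C4 is double-bonded to the end methylene C2. In both reactions C2-O5 forms and C7-N9 breaks. The alkene moves along the chain: C2-C4 drops to a single bond and C4-C7 rises to a double bond. C4 takes on no new atom and parts with none, and the varied group sits on this atom, bonded directly to C2 and C7, the two carbons where the new bond forms and the old one breaks. Each product is a neutral hydroxylamine ether: N9 keeps its two methyl groups and is bonded to O5, O5 is bonded to C2, and C7 is now the end methylene of the alkene.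

Each structure is the one optimised at B3LYP-D3(BJ)/def2-SVP, whatever the level of its energy; gaps of 1.0 kcal/mol or less are left uncalled; all barriers here are electronic energies in the gas phase; for either member a barrier is the height above the reactant at its lowest located minimum.

For the propanoyl member the barrier at M06-2X/def2-TZVP is 17.8 kcal/mol, for the methyl member it is 26.6 kcal/mol: the propanoyl member has the lower barrier, by 8.8 kcal/mol.

At ωB97M-V/def2-TZVP one finds a barrier of 17.3 kcal/mol for the propanoyl member and of 25.0 kcal/mol for the methyl member, a gap of 7.7 kcal/mol with the propanoyl member as the lower.

Between M06-2X/def2-TZVP and ωB97M-V/def2-TZVP the two barriers move by -0.5 kcal/mol (the propanoyl member) and -1.6 kcal/mol (the methyl member); the gap between the two, counted as the methyl member's barrier less the propanoyl member's, changes from +8.8 kcal/mol to +7.7 kcal/mol, by 1.1 kcal/mol.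

Across 196 counted pairs of 103 reactions in this class, a gap moves by 0.3 kcal/mol in the median where a barrier moves by 1.2 kcal/mol (sizes alone), and by 1.2 kcal/mol or less in eight pairs of ten; of the 130 pairs whose gap is called at M06-2X/def2-TZVP, the order at ωB97M-V/def2-TZVP is the same in 126, the reverse in none and too close to call in 4; the class's count takes in this pair too.

Should a further pair of this class come up, the gap at M06-2X/def2-TZVP stands for the gap at ωB97M-V/def2-TZVP, give or take 1.2 kcal/mol in eight cases of ten; a single barrier is another matter: its median move, 1.2 kcal/mol, is at least twice the gap's, 0.3 kcal/mol; how true either level is lies outside these numbers.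

The gap of this pair moves by 1.1 kcal/mol, which lies within the 1.2 kcal/mol that covers eight cases of ten; the pair's order holds: the propanoyl member has the lower barrier at M06-2X/def2-TZVP and at ωB97M-V/def2-TZVP.

How often such an estimate holds was counted on some computed cases of the class; for further cases it may hold less often.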